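The groups on the reacting atoms can be read straight off the drawing: `[CH:2]#[N+:9][NH-:7].CC/[CH:3]=[CH:6]/C>>CC[C@H:3]1[CH:2]=[N:9][NH:7][C@@H:6]1C`. The step drawn here, read from left to right, is a 1,3-dipolar cycloaddition of a nitrile imine to an alkene.

The nitrile imine, `[CH:2]#[N+:9][NH-:7]`, carries hydrogen alone at both of its ends: C2 bears one hydrogen and N7 bears one hydrogen, with no carbon group on either. Its middle atom, N9, has no hydrogen, carries the positive formal charge and is joined to C2 by a triple bond. The negative formal charge sits on N7. The alkene, `CC/[CH:3]=[CH:6]/C`, is a pentene. C3 and C6 are the two carbons of its double bond, and each bears one hydrogen. C3 holds an ethyl group and C6 a methyl group, drawn trans to each other across the double bond. The two ends of the alkene thus carry different alkyl groups, and the drawing says which end meets which end of the nitrile imine.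

Two bonds form in this step: C2-C3 joins the carbon end of the nitrile imine to the alkene carbon with the ethyl group, and N7-C6 joins its nitrogen end to the alkene carbon with the methyl group. The triple bond C2-N9 drops to a double bond, and the alkene bond C3-C6 drops to a single bond. N9 takes part in neither new bond.

What is new in `CC[C@H:3]1[CH:2]=[N:9][NH:7][C@@H:6]1C` is a five-membered ring of three carbons and two nitrogens, and both formal charges are gone. C3 and C6 are now stereocentres, each with its alkyl group and one hydrogen. C2 bears its hydrogen beside the double bond to N9, and N7 bears its hydrogen as a ring nitrogen.

Geometries from B3LYP-D3(BJ)/def2-SVP; on them electronic energies in the gas phase, barriers from the separated molecules. The barrier of this step: 11.3 kcal/mol at M06-2X/def2-TZVP; 9.9 kcal/mol at ωB97M-V/def2-TZVP; the move, -1.4 kcal/mol. Eight of ten of the 173 steps of its class computed alike show a move between -1.7 kcal/mol and -0.7 kcal/mol, with a median of -1.2 kcal/mol: this step lies inside that span. A next step of this class computed alike: its barrier at M06-2X/def2-TZVP plus the class's median, give or take 0.5 kcal/mol, is what to expect at ωB97M-V/def2-TZVP: it held in eight of ten or more of these steps. For this step the sum is 10.1 kcal/mol and the barrier at ωB97M-V/def2-TZVP 9.9 kcal/mol: 0.2 kcal/mol apart, within the allowance.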